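Where along its path does the saddle point of this step lie, and does the step go with its class?

Start with what the drawing carries at the reacting atoms, in the reaction `O=[c:9]1[o:7][c:6](-c2ccc(-c3cccnc3)o2)[n:4][s:5]1>>O=[C:9]=[O:7].c1cncc(-c2ccc([C:6]#[N+:4][S-:5])o2)c1`. The reactant `O=[c:9]1[o:7][c:6](-c2ccc(-c3cccnc3)o2)[n:4][s:5]1` holds a five-membered ring made of C9, O7, C6, N4 and S5, read in that order round the ring. C9 bears one group outside the ring, an oxygen joined to it by a double bond, and its neighbours inside the ring are O7 and S5. O7 bridges C9 and C6 and carries nothing else. C6 is the one ring atom with a carbon substituent: a furan ring, joined through a carbon next to the furan oxygen. The other carbon next to that furan oxygen carries a pyridine ring, joined through a carbon that stands one atom away from the pyridine nitrogen. N4 and S5 bear no substituent at all: N4 has C6 and S5 as its neighbours, and S5 has N4 and C9. None of the five ring atoms carries a hydrogen, and the reactant is drawn with no formal charges.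

As drawn, from left to right, this step is a loss of carbon dioxide from a 1,3,4-oxathiazol-2-one to a nitrile sulfide.

Now read the two sides against each other, atom by atom. C6-O7 breaks, and S5-C9 breaks. These are the two bonds that go in this step, and no new bond forms between atoms that were apart. The ring opens and falls into two molecules. One of them is `O=[C:9]=[O:7]`, which holds C9, the oxygen that C9 carried outside the ring, and O7. C9-O7 rises to a double bond, and C9 ends with two double bonds to its two oxygens. The other molecule is `c1cncc(-c2ccc([C:6]#[N+:4][S-:5])o2)c1`, which holds the chain of C6, N4 and S5. In it, C6-N4 is drawn as a triple bond. N4 bears a formal plus charge and S5 a formal minus charge, and S5 sits at the end of the chain with N4 as its one neighbour. C6 keeps the furan ring, and the furan keeps the pyridine ring, so the whole substituent passes across as drawn, and the two formal charges of this product balance each other.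

Energies are electronic, at B3LYP-D3(BJ)/def2-SVP in the gas phase, counted from the minimum at the reactant end of the path; how far a bond has come means the share made of its change in Wiberg bond order between the path's two ends. The step has a barrier of 35.3 kcal/mol and a reaction energy of +7.7 kcal/mol. At the saddle point C6-O7 measures 2.03 Å (bond order 0.28) and S5-C9 measures 2.22 Å (bond order 0.51). On the mean the two breaking bonds have come 62% of their way at the saddle point; the 144 steps of its class computed alike show a median of 62%, eight of ten between 61% and 62%: this step lies at the upper edge of that span, within a point of its end. Cut in two at their median reaction energy, +8.4 kcal/mol, these steps stand so: the less uphill half has its saddle points at a median of 62%, the other half at 62%: within a point of each other: in this class the two halves do not part; this step is of the less uphill half. Its class beside two others computed alike, in the order of their median reaction energies; each gives that median and the median of how far the bonds have come at the saddle points: 78 steps of the kind a Diels-Alder reaction with an alkyne as the dienophile: -54.9 kcal/mol, 29%; 210 steps of the kind a four-electron ring opening of a 2H-oxete: -27.6 kcal/mol, 48%; this step's own class, 144 steps: +8.4 kcal/mol, 62%. Over the steps of this step's class the bond in C6-O7's place is the further along at the saddle point in 100 of every 100, the one in S5-C9's place in 0; in 0 the two are level or no call can be made; in this step C6-O7 is the further along. In this step's class the bonds have come within one point of the class's median in eight of ten or more of the steps: so much to allow for on a next step of the class. On the same geometries the more reliable ωB97M-V/def2-TZVP gives this step a barrier of 43.7 kcal/mol and a reaction energy of +18.0 kcal/mol. At ωB97M-V/def2-TZVP the median reaction energy for this step's class would be about +17 kcal/mol in place of +8.4 kcal/mol.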